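Let us begin with what the forecaster could see, and what not. It had the two drawn structures, the list of bonds that change, the method and the medium. It had no number from the calculation. You are in the same position for the next few minutes, so look at the drawing with me: `CC1(C[C:7](C)=[O:6])C[CH2:3][C:2]1=O>>CC12C[C:7](C)([O:6][C:2]1=O)[CH2:3]C2`.

What does the reactant `C[C:7](=[O:6])CC1(C)C[CH2:3][C:2]1=O` contain? A four-membered ring that holds a ketone carbon, C2, and next to it a methylene carbon, C3. The quaternary ring carbon on the other side of C2 bears a methyl group and a side chain, and that side chain holds a second ketone, C7 with its oxygen O6. What has to happen between this picture and the product `C[C:7]12[CH2:3]CC(C)(C1)[C:2](=O)[O:6]2`? Three things. C3-C2 breaks. C7-C3 forms. C2-O6 forms. In the product O6 sits between C7 and C2, so C2 has become the carbonyl carbon of a ring ester, and C7-O6 drops to a single bond. The four reacting atoms make a ring of four at the saddle point.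

Now the forecast. The forecaster reasoned that a sigma bond exchanged against a pi bond in a four-membered arrangement would be electronically unfavourable. It expected some relief from the opening of the small ring and from the ester group of the product. The forecaster thought that the quaternary carbon would keep the side chain near the ring ketone, but that this could not remove the orbital mismatch. From this weighing the forecaster concluded on its value for the barrier. On geometry, the forecaster argued that the breaking ring bond should be stretched appreciably, and that the new carbon-oxygen bond should remain clearly incomplete. The bond changes should therefore be of like extent, and the forecaster pictured a central transition state.

What does the calculation give? Take the geometry before anything else. At the saddle point it finds 2.39 Å for C7-C3 and 1.82 Å for C2-O6 and 2.13 Å for C3-C2 at the transition state. How far has each bond changed there? For that you need bond orders, and a word on what they are: the bond orders are of Wiberg's kind, in the IAO basis and the charges are IAO charges, at B3LYP-D3(BJ)/def2-SVP on the data set's geometries. On the ring bond, C3-C2 has made 64% of its change in bond order at the transition state. On the two new bonds, C7-C3 has made 29% of its change in bond order, and C2-O6 has made 38% of its change in bond order. Set the ring bond against each of them in turn: at the transition state, C3-C2 is further along than C7-C3, and at the transition state, C2-O6 is less advanced than C3-C2. The bond changes are thus less alike in extent than the forecaster expected. For the three as a group, on average the three forming and breaking bonds stand at 44% of their change in bond order at the transition state. The carbonyl bond of the side chain appears as C7-O6 with a bond order of 1.36. And how is the charge spread over the four-membered ring? The calculation puts -0.46 e on C3 and 0.46 e on C2, then -0.43 e on O6 and 0.37 e on C7.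

Now the energies, and here is the convention for them: energies are given in electronic energy at B3LYP-D3/TZVP in the gas phase, unless something else is named, and a barrier is counted from the reactant as the data set optimised it on its own. The saddle point and the energies, at B3LYP-D3/TZVP, come from the RGD1 data set, which assigned the saddle point to this reaction with a trained classifier and reports no path followed from it at a DFT level; ours, on the data set's geometries, are the bond orders and charges, at B3LYP-D3(BJ)/def2-SVP. How high is the climb? The calculation gives a barrier in electronic energy at B3LYP-D3/TZVP in the gas phase (above the reactant as the data set optimised it on its own) that comes to 65.7 kcal/mol. Where does the product stand? The calculation gives a reaction energy of -24.7 kcal/mol in electronic energy at B3LYP-D3/TZVP in the gas phase (between the molecules of the two sides, each as the data set optimised it on its own). For the way back it gives a reverse barrier of 90.4 kcal/mol in electronic energy at B3LYP-D3/TZVP in the gas phase (above the product as the data set optimised it on its own).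

That leaves the verdicts, item by item. On the new carbon-oxygen bond: the blind forecast of 1.95 Å for C2-O6 at the transition state came out 0.13 Å too long, which counts as a hit. On the ring bond: the forecast of 2.05 Å for C3-C2 came out 0.08 Å too short, which counts as a hit. On the position of the saddle point: the blind forecast that the transition state would be central holds: this is a central transition state. On the barrier: the blind forecast of 42.0 kcal/mol for the barrier in electronic energy at B3LYP-D3/TZVP in the gas phase (above the reactant as the data set optimised it on its own) came out 23.7 kcal/mol too low.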